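Student: The same furan and the same alkene can join in four ways, so how do I tell the four paths apart, and what does each one come to?

Which carbon of the alkene ends up next to the carbon that bears bromine, and under which of the two shape names does the ring close? Those two choices span the whole fork. Start from the drawn molecules. The bromofuran `Br[c:9]1o[cH:3][cH:6][cH:4]1` is a ring of five atoms; its two carbons beside oxygen are C9, which carries bromine, and C3, which carries hydrogen. The alkene `C/[CH:7]=[CH:5]/C#N` has C7, bearing the methyl group, and C5, bearing the cyano group.

In every path two bonds form, one at C9 and one at C3, and the reacting atoms make a ring of six atoms at the transition state. In the two ortho paths the new bonds are C9-C5 and C3-C7, which puts the cyano-bearing carbon next to the bromine-bearing one. In the two meta paths the new bonds are C9-C7 and C3-C5, and now the methyl-bearing carbon is the neighbour of C9. Each pairing comes in an exo and an endo version, giving products that differ only in configuration. For the exo ortho path the full change is `Br[c:9]1o[cH:3][cH:6][cH:4]1.C/[CH:7]=[CH:5]/C#N>>C[C@H:7]1[C@@H:3]2O[C@@:9](Br)([CH:4]=[CH:6]2)[C@@H:5]1C#N`. In the drawn product C4-C6 rises to a double bond, while C5-C7 drops to a single bond.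

Three things are open. How far has each new bond come at the saddle point? How is the charge spread over the four ends? How high is each barrier?

A word on terms: by bond order is meant the Wiberg bond order in the IAO basis, by charge the IAO charge, at B3LYP-D3(BJ)/def2-SVP. Take exo ortho to begin with: C9-C5 has covered 32% of the way to its product bond order at the transition state of the exo ortho path, and C3-C7 has covered 57% of the way to its product bond order. On the sequence, at the transition state of the exo ortho path, C3-C7 is further along than C9-C5. Its four ends carry 0.12 e on C9 at the transition state of the exo ortho path, 0.05 e on C3 and -0.23 e on C5.

Turn to exo meta, where the partners at C9 and C3 are swapped: C9-C7 has covered 52% of the way to its product bond order at the transition state of the exo meta path, and C3-C5 has covered 39% of the way to its product bond order. The cyano-bearing carbon there has -0.22 e on C5.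

For endo meta, C9-C7 has covered 49% of the way to its product bond order at the transition state of the endo meta path, and C3-C5 has covered 41% of the way to its product bond order. For endo ortho, C9-C5 has covered 36% of the way to its product bond order at the transition state of the endo ortho path, and C3-C7 has covered 53% of the way to its product bond order. As for where the saddle points sit along the way, the transition state is central in all four paths.

Now the energies need a convention: barriers are counted from the separated molecules; unless something else is named they are given in electronic energy, in the gas phase, at ωB97M-V/def2-TZVP//B3LYP-D3(BJ)/def2-SVP. The exo ortho path has a 22.5 kcal/mol barrier in electronic energy above the separated molecules at ωB97M-V/def2-TZVP//B3LYP-D3(BJ)/def2-SVP in the gas phase on the exo ortho path. The exo meta path comes to a 20.7 kcal/mol barrier in electronic energy above the separated molecules at ωB97M-V/def2-TZVP//B3LYP-D3(BJ)/def2-SVP in the gas phase on the exo meta path. The endo meta path shows a 21.5 kcal/mol barrier in electronic energy above the separated molecules at ωB97M-V/def2-TZVP//B3LYP-D3(BJ)/def2-SVP in the gas phase on the endo meta path. The endo ortho path has a 20.8 kcal/mol barrier in electronic energy above the separated molecules at ωB97M-V/def2-TZVP//B3LYP-D3(BJ)/def2-SVP in the gas phase on the endo ortho path. Across the four the calculation finds a range of 1.8 kcal/mol between the lowest and the highest value of the barrier in electronic energy above the separated molecules at ωB97M-V/def2-TZVP//B3LYP-D3(BJ)/def2-SVP in the gas phase in the series.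

Set side by side within the exo pair, going from the exo meta path to the exo ortho path raises the barrier in electronic energy above the separated molecules at ωB97M-V/def2-TZVP//B3LYP-D3(BJ)/def2-SVP in the gas phase by 1.8 kcal/mol, from 20.7 kcal/mol to 22.5 kcal/mol. Within the meta pair, the barrier in electronic energy above the separated molecules at ωB97M-V/def2-TZVP//B3LYP-D3(BJ)/def2-SVP in the gas phase of the endo meta path and that of the exo meta path lie 0.8 kcal/mol apart, which counts as about the same. Within the endo pair, the barrier in electronic energy above the separated molecules at ωB97M-V/def2-TZVP//B3LYP-D3(BJ)/def2-SVP in the gas phase on the endo meta path, 21.5 kcal/mol, and that on the endo ortho path, 20.8 kcal/mol, are about the same.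

What about the product side? Here, in rising order of the reaction energy in electronic energy between the separate, relaxed molecules of the two sides at ωB97M-V/def2-TZVP//B3LYP-D3(BJ)/def2-SVP in the gas phase: the endo meta path, -15.5 kcal/mol, and the endo ortho path, -15.2 kcal/mol, and the exo meta path, -15.1 kcal/mol, about the same; the exo ortho path, -13.1 kcal/mol.

That leaves the two paths that differ in both choices at once, exo meta and endo ortho: the barrier in electronic energy above the separated molecules at ωB97M-V/def2-TZVP//B3LYP-D3(BJ)/def2-SVP in the gas phase of the endo ortho path and that of the exo meta path lie 0.1 kcal/mol apart, which counts as about the same. On the verdict, the exo meta path and the endo ortho path lie too close to name a winner.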